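The question: what does the step `CC(N)(O[CH:5](C)C)[C:7](C)=[O:4]>>CC1(N)O[C:5](C)(C)[C:7]1(C)[OH:4]` do to its named atoms, and where does its barrier stand among steps of its class?

A methyl group and a double bond to O4 sit on C7, the ketone carbon of `C[C:7](=[O:4])C(C)(N)O[CH:5](C)C`. C7 is also joined to a quaternary carbon that bears a second methyl group, an amino group and an ether oxygen. That oxygen leads to C5, the central carbon of an isopropyl group, which carries two methyl groups and the hydrogen H5. Along the chain, the quaternary carbon and the ether oxygen stand between C7 and C5.

A class means here the same pattern of bonds that form, break or change their order, between the same elements; its members are steps of two public data sets, computed anew.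

The changes all lie among four atoms: C5, C7, O4 and H5. C5-H5 breaks, and H5 ends up on the ketone oxygen, where O4-H5 forms. C5-C7 forms between the isopropyl carbon and the ketone carbon. C7-O4 drops to a single bond. The amino group, the ether oxygen and the quaternary carbon keep all their drawn bonds. At the saddle point the reacting atoms form a ring of four atoms.

The product `C[C:5]1(C)OC(C)(N)[C:7]1(C)[OH:4]` is an oxetane, and its new ring holds four atoms: the ether oxygen and three carbons. C5 now bears two methyl groups, the ether oxygen and C7. C7 now bears its methyl group, the quaternary carbon, C5 and a hydroxyl group made of O4 and the former H5.

On geometries from B3LYP-D3(BJ)/def2-SVP throughout: electronic energies in the gas phase, with barriers from the minimum at the reactant end of the path.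

This step's barrier reads 84.7 kcal/mol at B3LYP/def2-SVP and 83.2 kcal/mol at B3LYP-D3(BJ)/def2-SVP, a move by -1.5 kcal/mol.

The class's own record, 95 steps computed alike: a median move of -0.5 kcal/mol, eight of ten from -1.4 kcal/mol to 0.0 kcal/mol: this step lies under the lower end of that span.

The class's median move, -0.5 kcal/mol, is small: what counts on a next step of this class computed alike is the allowance: the barrier at B3LYP/def2-SVP with the median added came within 0.9 kcal/mol of the barrier at B3LYP-D3(BJ)/def2-SVP in eight of ten or more of these steps.

For this step the sum did not come within the allowance: 84.2 kcal/mol, 1.0 kcal/mol from its barrier at B3LYP-D3(BJ)/def2-SVP; with nothing added the two barriers lie 1.5 kcal/mol apart; this step is itself among the 95 steps counted.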